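`[CH2:2]=[NH+:1][CH2-:4].Fc1cccc([C:7]#[CH:9])c1`

The question is what one exchanged group does to the barrier and to the transition state of a ring closure. The single change is the group on C7: a 3-fluorophenyl group in one member, a pentafluorophenyl group in the other. The reaction of the 3-fluorophenyl member is `[CH2:2]=[NH+:1][CH2-:4].Fc1cccc([C:7]#[CH:9])c1>>Fc1cccc([C:7]2=[CH:9][CH2:2][NH:1][CH2:4]2)c1`, and the pentafluorophenyl member runs the same step with `[CH:9]#[C:7]c1c(F)c(F)c(F)c(F)c1F` as the partner of `[CH2:2]=[NH+:1][CH2-:4]`. C2 and C4 are the two carbon ends of that partner, joined through N1, while C7 and C9 are the two carbons of the triple bond. Two bonds form, C2-C9 and C4-C7. C7 carries the aryl ring, so the change sits directly on an atom that gains a bond. The single fluorine of the 3-fluorophenyl group stands meta to C7; the pentafluorophenyl group has fluorine on all five free ring positions, two of them ortho to C7.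

Four things are open. How high is the barrier in each member? How long is C4-C7 at the transition state? What becomes of C2-C9? Where does the step end?

For the energies, unless the sentence names something else, read every energy as electronic energy at ωB97M-V/def2-TZVP on geometries from B3LYP-D3(BJ)/def2-SVP in the gas phase and every barrier as measured from the separated molecules. On the barrier, going from the pentafluorophenyl member to the 3-fluorophenyl member raises the barrier in electronic energy above the separated molecules at ωB97M-V/def2-TZVP//B3LYP-D3(BJ)/def2-SVP in the gas phase by 2.4 kcal/mol, from -2.2 kcal/mol to 0.2 kcal/mol.

For the transition states, by bond order is meant the Wiberg bond order in the IAO basis, at B3LYP-D3(BJ)/def2-SVP. The transition state is early in both members. The bond to ask about next is the one at the substituted carbon. At C7 itself, C4-C7 at the transition state of the 3-fluorophenyl member, 2.64 Å, is shorter than that bond at the transition state of the pentafluorophenyl member, 2.68 Å. For the other forming bond, C2-C9, and for the progress of both, the two members are about the same in the C2-C9 distance, the mean share of their change in bond order that the two forming bonds have made and the synchronicity, all at the transition state. Within each member, C4-C7 at the transition state of the 3-fluorophenyl member, 2.64 Å, is longer than C2-C9, 2.44 Å, and C2-C9 at the transition state of the pentafluorophenyl member, 2.46 Å, is shorter than C4-C7, 2.68 Å.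

Along the path, C2-N1 drops to a single bond. The product `Fc1cccc([C:7]2=[CH:9][CH2:2][NH:1][CH2:4]2)c1` has a ring of five atoms with a double bond between C7 and C9. For the end of the step, the reaction energy in electronic energy between the separate, relaxed molecules of the two sides at ωB97M-V/def2-TZVP//B3LYP-D3(BJ)/def2-SVP in the gas phase for the pentafluorophenyl member, -88.8 kcal/mol, and that for the 3-fluorophenyl member, -87.9 kcal/mol, are about the same.

A second pair of barrier values stands beside the first: the barrier in electronic energy above the separated molecules at B3LYP-D3(BJ)/def2-SVP in the gas phase for the 3-fluorophenyl member, -2.3 kcal/mol, is higher than that for the pentafluorophenyl member, -5.1 kcal/mol.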